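Which bonds change in `O=[N+]([O-])c1cccc(S[C:2]([O:1][CH2:3][CH:8]=[CH2:5])=[S:4])c1>>O=[N+]([O-])c1cccc(S[C:2](=[O:1])[S:4][CH2:5][CH:8]=[CH2:3])c1`, and what barrier does this step have in each of two kinds of calculation on one set of geometries?

In the reactant C2 carries three heteroatoms: S4 by a double bond, O1 by a single bond, and an unlabelled sulfur that links it to a benzene ring. That ring bears a nitro group meta to the sulfur. O1 carries the allyl chain, with the methylene carbon C3 on oxygen, the methine carbon C8 next to it, and the terminal methylene carbon C5 joined to C8 by a double bond. S4 and C5 stand at the two ends of a chain of six atoms, and the reactant has no bond between them. The step drawn here, read from left to right, is a concerted [3,3] rearrangement of an O-allylic thiono compound to the S-allylic thiolo compound. At the saddle point the reacting atoms form a ring of six atoms, a chair. S4-C5 forms and O1-C3 breaks in the same step. C2-O1 rises to a double bond and S4-C2 drops to a single bond. C3-C8 rises to a double bond and C8-C5 drops to a single bond. The product has a carbonyl group at C2 between two sulfurs, and S4 now bears the allyl chain through C5, with C3 as its terminal methylene carbon.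

On geometries from B3LYP-D3(BJ)/def2-SVP throughout: electronic energies in the gas phase, with barriers from the reactant at its lowest located minimum. This step's barrier reads 27.2 kcal/mol at B3LYP/def2-SVP and 24.1 kcal/mol at B3LYP-D3(BJ)/def2-SVP, a move by -3.1 kcal/mol. Of its class 201 steps are computed alike: for them that move has a median of -2.2 kcal/mol, and eight of ten lie between -3.5 kcal/mol and -1.0 kcal/mol: this step lies inside that span. Take the barrier at B3LYP/def2-SVP of a next step computed alike and add the median of its class; the barrier at B3LYP-D3(BJ)/def2-SVP should lie within 1.3 kcal/mol of that: eight of ten or more of the counted steps lay inside. Left as it stands, this step's 27.2 kcal/mol at B3LYP/def2-SVP lies 3.1 kcal/mol from its barrier at B3LYP-D3(BJ)/def2-SVP; the sum with the median, 25.0 kcal/mol, is 0.9 kcal/mol off, within the allowance. This step belongs to the 201 steps counted.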